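`Fc1ccc([C:4]#[N+:3][CH2-:7])cc1.COB(OC)[C:2]#[CH:6]`

A para-fluorophenyl group is attached to C4 of the nitrile ylide `[CH2-][N+]#Cc1ccc(F)cc1`, and a dimethoxyboryl group is attached to C2 of the terminal alkyne `C#CB(OC)OC`; the reaction as drawn is `Fc1ccc([C:4]#[N+:3][CH2-:7])cc1.COB(OC)[C:2]#[CH:6]>>COB(OC)[C:2]1=[CH:6][CH2:7][N:3]=[C:4]1c1ccc(F)cc1`. The step drawn here, read from left to right, is a 1,3-dipolar cycloaddition of a nitrile ylide to an alkyne. The ylide has a chain of three atoms, C4, N3 and C7: C4 is triply bonded to N3, N3 bears a formal positive charge, and C7 is a methylene carbon with a formal negative charge. The alkyne has two carbons, C2 and C6; C6 carries one hydrogen, and C2 carries the boron atom, which bears two methoxy groups. The product, `COB(OC)[C:2]1=[CH:6][CH2:7][N:3]=[C:4]1c1ccc(F)cc1`, is a neutral ring compound with no formal charges, and every atom of both reactants is present in it. Two bonds form: C4-C2 joins the aryl-bearing end of the ylide to the boron-bearing alkyne carbon, and C7-C6 joins the methylene end to the alkyne carbon that has the hydrogen. C2-C6, triple in the alkyne, is a double bond in the product, and the carbon-nitrogen triple bond of the ylide is a double bond there as well. The new ring has five atoms: C2, C6, C7, N3 and C4. The aryl and boron substituents stand on neighbouring ring atoms, and the methylene carbon lies between the ring nitrogen and the ring carbon that has the hydrogen. The two levels differ in how the energy is computed, not in the structures: the geometries are those of B3LYP-D3(BJ)/def2-SVP; electronic energies in the gas phase are used throughout; each reaction energy is taken between the separate, relaxed molecules of the two sides. For this step the calculation gives a reaction energy of -78.4 kcal/mol at B3LYP/def2-SVP and of -88.0 kcal/mol at B3LYP-D3(BJ)/def2-SVP, a shift of -9.6 kcal/mol. Within the class, over 296 counted steps, the same change of level shifts the reaction energy by -7.3 kcal/mol in the median, by -9.4 kcal/mol to -5.8 kcal/mol in eight of ten; this step, one of those counted, lies under that span. For a further step in this class, take 7.3 kcal/mol off its reaction energy at B3LYP/def2-SVP to estimate the one at B3LYP-D3(BJ)/def2-SVP, usually to within 2.1 kcal/mol (how far that span reaches from its median); it is the shift's spread that the margin measures: how near either level comes to the true value is another matter. Worked on this step, -78.4 kcal/mol less 7.3 kcal/mol makes -85.7 kcal/mol; the calculation at B3LYP-D3(BJ)/def2-SVP has -88.0 kcal/mol, 2.3 kcal/mol away, outside the margin.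

How often such an estimate holds was counted on some computed cases of the class; for further cases it may hold less often.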